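I begin with what the forecaster could see. It had the drawn structures and the list of bonds that change. It had no number from any calculation, and neither do I at this stage. So I read the drawing, the same one it had: `COc1ccc(NC(=O)C[N:2](CCC[CH2:1][Br:5])[C@H]2[C@H](CO)C=C[C@@H](c3ccccc3)[C@H]2O)cc1>>c1cc(ccc1OC)NC(C[N+:2]1([C@@H]2[C@@H]([C@@H](C=C[C@H]2CO)c2ccccc2)O)CCC[CH2:1]1)=O.[Br-:5]`

As drawn, the step is a cyclisation in which an amine expels bromide from its own chain.

I read the left side. N2 carries three groups: a methylene joined to the amide, a substituted cyclohexene ring and a chain of four carbons. That chain finishes at C1, and C1 carries Br5. I read the right side. N2-C1 forms and C1-Br5 breaks. The product has a five-membered ring with a positive nitrogen, and bromide stands apart. The left side is neutral. The right side holds two charges. That much is fixed, so I move on to the forecaster's reasoning.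

The forecaster reasoned that the barrier should reflect a neutral molecule parting into charges with nothing around it to help. It thought the four-carbon tether would keep nitrogen, carbon and bromine from lining up perfectly. It reasoned that the neighbouring amide carbonyl methylene group would reduce the nucleophilicity of the nitrogen. Both features should raise the barrier. It expected help from the amide hydrogen and the two hydroxyl groups, which could reach the departing bromide. It also thought the reactant might keep internal contacts that would have to be partly given up. The forecaster judged the balance and committed to one figure.

The forecaster then turned to the lengths. It reasoned that the leaving ion would find poor stabilisation, so C1-Br5 would have to stretch far beyond its normal length. It expected N2-C1 in the transition structure to be longer than the final bond. It also expected that bond to be well formed.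

Now I turn to the calculation. Energies and structures stem from OrbMol v2, a neural network potential. Values are gas-phase electronic energy, counted from the minimum at the start of the path.

I take the balance of the step. Reactant and product differ by a 1.7 kcal/mol reaction energy from the first minimum to the last, where the products remain together as an ion pair.

How high is the climb? The computation finds a 27.0 kcal/mol barrier. The blind forecast of 24.0 kcal/mol for the barrier lies 3.0 kcal/mol under the calculated value. The barrier rests on a single starting conformer.

Now the bonds. The Wiberg bond orders were computed with GFN2-xTB. The saddle point carries a C1-Br5 bond order of 0.50 in the transition state and an N2-C1 bond order of 0.36.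

I take the breaking bond now. The reactant has C1-Br5 measuring 1.95 Å in the path's first minimum, and the optimised saddle point has C1-Br5 of length 2.54 Å at the transition state. The guess of 2.60 Å for C1-Br5 is 0.06 Å longer than the calculated value.

One bond remains. The product has an N2-C1 length of 1.52 Å at the path's product end, and the saddle point has N2-C1 measuring 2.02 Å at the saddle point. The forecast of 2.02 Å for N2-C1 is exactly the calculated value. The potential aims to copy ωB97M-V with def2-TZVPD. The uphill reaction energy belongs to the gas phase. A polar solvent stabilises the ammonium and bromide ions, and there such a ring closure runs downhill.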